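Question: for the addition of `C=[CH:2][N:4](C)C` to `[CH2:5]=[CH:6]C(=C)C` that gives `C=[C-][N+](C)(C)CCC(=C)C`, how high is the barrier, how long are the two bonds to the moving hydrogen at the transition state, and where does that transition state lie between the two sides?

The forecaster reasoned from the product, which it pictured as a charge-separated species with a carbanion beside a positive nitrogen. It thought that such a product, with nothing around it to stabilise the charges, should be very high in energy. The forecaster argued that three features should add to the cost. The nitrogen lone pair was thought to be tied up with the neighbouring double bond and should therefore attack poorly. The diene was thought to carry no group that would help it to accept that attack. The vinylic bond to hydrogen was expected to be strong and hard to give up. The forecaster thought that one feature should ease matters slightly, since negative charge growing on C6 could be shared with the adjacent isopropenyl group.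

The forecaster reasoned next from the other direction. It thought that the very basic carbanion should pluck the neighbouring hydrogen with ease, so that the reverse reaction should cost little. The forecaster concluded that the forward barrier should sit somewhat above the reaction energy. With a step so costly in energy, it expected a late transition state. For the hydrogen it expected a position closer to C6 than to C2. The forecaster argued that a product so basic would need only a small stretch of H2-C6 in the reverse sense. It also thought that the bent angle of hydrogen transfer in a small ring should make both distances somewhat long.

Read off the drawn structures, the changes are these. N4-C5 forms, H2-C6 forms, and C2-H2 breaks. C6-C5 is drawn double in the diene and drops to a single bond in the product. In the product N4 bears a formal positive charge and C2 a formal negative one. At the transition state the reacting atoms N4, C5, C6, H2 and C2 form a ring of five atoms.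

The RGD1 data set gives the saddle point and the energies: electronic energies at B3LYP-D3/TZVP in the gas phase, each side as the set optimised it, each molecule on its own. Ours, on the set's geometries, are the bond orders (Wiberg, IAO basis) and the IAO charges, at B3LYP-D3(BJ)/def2-SVP. The set assigned the saddle point to this reaction with a trained classifier, and it reports no path followed from it at a DFT level.

The hydrogen comes up to begin with. On the side of the carbon that receives it, the optimised saddle point has H2-C6 measuring 1.35 Å at the transition state. The forecast of 1.27 Å for H2-C6 is 0.08 Å shorter than the calculated value and counts as a hit. On the side of the carbon that gives it up, the same structure shows C2-H2 measuring 1.48 Å. As to this breaking bond, the forecast of 1.55 Å for C2-H2 is 0.07 Å longer than the calculated value and counts as a hit. The third changing distance, between nitrogen and carbon, appears as N4-C5 measuring 1.68 Å.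

The bond orders say how far each bond has changed. For the two bonds to hydrogen, H2-C6 has made 55% of its change in bond order, and C2-H2 has made 58% of its change in bond order. For the bond to nitrogen, N4-C5 has made 80% of its change in bond order. Over all of them, the three forming and breaking bonds have made 64% of their change in bond order on average. Regarding the position of the saddle point, the blind forecast that the transition state would be late holds: this is a late transition state.

Now the energies. The product side stands at a reaction energy of 49.2 kcal/mol. For the way back the data set has a 14.1 kcal/mol reverse barrier above the product. In the forward direction the calculation finds a barrier above the separate reactants that comes to 63.3 kcal/mol. On this height, the blind forecast of 75.0 kcal/mol for the barrier lies 11.7 kcal/mol over the calculated value.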